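`Cc1c(C(=O)OC(C)C)[nH]c2c1[C:1](=[O:6])C[C@H](c1cccs1)C2.[RuH:4]<-1<-2<-3<-4<-5<-6(<-[cH]7[cH]1[cH]2[cH]5[cH]4[cH]37)[O]CC[NH:3]6C`

Your organic partner is a ketone whose carbon C1, double-bonded to O6, sits in a six-membered ring fused to a pyrrole; that pyrrole carries a methyl group and an isopropyl ester, the ketone's ring carries a thiophene, and the partner meets a ruthenium complex: `Cc1c(C(=O)OC(C)C)[nH]c2c1[C:1](=[O:6])C[C@H](c1cccs1)C2.[RuH:4]<-1<-2<-3<-4<-5<-6(<-[cH]7[cH]1[cH]2[cH]5[cH]4[cH]37)[O]CC[NH:3]6C>>Cc1c(C(=O)OC(C)C)[nH]c2c1[C@@H:1]([OH:6])C[C@H](c1cccs1)C2.[Ru:4]<-1<-2<-3<-4<-56(<-[cH]7[cH]1[cH]5[cH]2[cH]4[cH]73)[O]CC[N:3]6C`. How do you read the metal side? An arrow shows a ligand atom that lends electrons to the metal, and arrows from neighbouring carbons stand for one side-on hold. What sits on the metal? At the start Ru4 holds benzene and an amino alkoxide. Ru4 also carries H4, and N3 carries H3. The two molecules lie together as a single complex at the start and at the end. The change drawn is a transfer of two hydrogens, one from ruthenium and one from nitrogen, to a carbonyl group. As drawn, C1-H4 and O6-H3 form while Ru4-H4 and N3-H3 break. OrbMol v2 (a neural network potential) produced the energies and coordinates. The aromatic ring on C1 faces the ring ligand of Ru4, and the opposite arrangement was not computed.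

The forecaster had the drawing, the kind of step, the method and a note on the starting form, and no number. The forecaster took the metal fragment for a compact, electron-rich hydride donor, with the alkoxide oxygen pushing density into Ru4 and coordination to the metal acidifying H3. It reasoned that both hydrogens moved in one concerted but uneven step through a six-membered ring, H4 leading and H3 following as O6 gained charge. It judged the ketone a poor acceptor, with C1 conjugated to the electron-rich pyrrole as a vinylogous amide, a donation the ester only partly reduced, and it noted that the neighbouring methyl group hindered one side. Against that it expected a starting minimum already holding O6 by a hydrogen bond from N3-H3, plus a mildly attractive contact between the pyrrole and the benzene, and it settled on a moderate barrier. It reasoned that the step ran uphill, as the ketone lost its conjugation and the metal gave up a strong hydride bond, with hydrogen bonding from the new alcohol recovering part of the cost. From that uphill course the forecaster expected a somewhat late saddle point, with Ru4-H4 stretched.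

OrbMol v2 approximates ωB97M-V/def2-TZVPD; a small network trained at that level on like steps corrected its electronic energies. Zero-point energy is not part of the electronic energies, while a hydrogen moves in this step. Barriers count from the starting form, as gas-phase electronic energy. The path takes a climb of 22.3 kcal/mol to the saddle point. The barrier starts from a single conformer and arrangement of the partners, and a lower one is not ruled out. The step ends 10.2 kcal/mol above its start. How did the forecast fare on energy? For the barrier the forecast was 11.0 kcal/mol, 11.3 kcal/mol too low. For end minus start the forecast was 6.0 kcal/mol, 4.2 kcal/mol too low.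

What does the saddle point look like? At the transition state the hydride lies nearer to carbon than to the metal but still bridges both, and the proton is on the move. At the transition state C1-H4 comes to 1.21 Å, and Ru4-H4 comes to 1.90 Å in the transition state. O6-H3 measures 1.34 Å in the transition structure, while N3-H3 is 1.18 Å at the saddle point. At the transition state the angle Ru4-H4-C1 comes to 155°, and the angle N3-H3-O6 is 170° at the saddle. Ru4-N3 is 2.10 Å at the saddle point, and at the transition state O6-C1 is 1.34 Å. No bond lengths are given for the start and the end, as too few were checked. How did the forecast fare on geometry? The forecast of 1.55 Å for C1-H4 in the transition structure ended up 0.34 Å too long. The guess for Ru4-H4 at the saddle, 1.75 Å, turned out 0.15 Å too short. What remains open? A stop on the way, at an ion pair in which only the hydride has moved, is not ruled out by this method, and it would mean a second saddle point.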